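Student: What happens along the path of this step, `Fc1ccc([C:3]#[N+:6][CH2-:4])cc1.C1CC1[C:5]#[CH:9]>>Fc1ccc([C:3]2=[N:6][CH2:4][C:5](C3CC3)=[CH:9]2)cc1`?

Tutor: Let us go through it slowly, and begin with the groups that sit on the reacting atoms. One partner is `[CH2-:4][N+:6]#[C:3]c1ccc(F)cc1`. A para-fluorophenyl ring sits on C3, and a triple bond joins C3 to N6, which carries the formal plus charge. N6 is bonded to C4, a methylene end with the formal minus charge. The chain of reacting atoms in this partner runs C3, N6, C4, with the aryl group on one end and two hydrogens on the other. The other partner is `[CH:9]#[C:5]C1CC1`. A cyclopropyl group sits on C5, a triple bond joins C5 to C9, and C9 bears one hydrogen.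

Now look at the drawn product, `Fc1ccc([C:3]2=[N:6][CH2:4][C:5](C3CC3)=[CH:9]2)cc1`. It holds a five-membered ring with one nitrogen atom, and the formal charges are gone. Reading the labels across, C3-C9 forms and C4-C5 forms, so two new bonds appear. C3 and C4 are the two ends of the three-atom chain, and C5 and C9 are the two ends of the triple bond. In the ring as drawn, C3 carries the fluorophenyl ring and a double bond to N6, C5 carries the cyclopropyl group and a double bond to C9, and C4 is a methylene between N6 and C5. The hydrogen on C9 stays on C9, and the two hydrogens on C4 stay on C4. The cyclopropyl and fluorophenyl rings appear again unchanged as substituents.

The step drawn here, read from left to right, is a 1,3-dipolar cycloaddition of a nitrile ylide to an alkyne.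

Now to the numbers: here the level is B3LYP-D3(BJ)/def2-SVP in the gas phase, energies are told in electronic energy and a barrier is measured from the complex of the two partners, save where something else is named. Also, the bond orders are of Wiberg's kind, in the IAO basis.

Look at C3-C9 and C4-C5: 3% of the way along the stretch of the path in which the bonds change, the electronic energy at B3LYP-D3(BJ)/def2-SVP in the gas phase lies 8.4 kcal/mol above the complex of the two partners; C3-C9 measures 2.66 Å (bond order 0.07), C4-C5 measures 2.85 Å (0.06).

What barrier does the path have to cross? The calculation gives an 11.2 kcal/mol barrier in electronic energy above the complex of the two partners at B3LYP-D3(BJ)/def2-SVP in the gas phase. Beside it stands a 13.0 kcal/mol barrier in electronic energy above the complex of the two partners at ωB97M-V/def2-TZVP//B3LYP-D3(BJ)/def2-SVP in the gas phase.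

Where does the transition state lie? The transition state lies at 28% of the stretch of the path in which the bonds change.

How far have the two forming bonds come there? At the transition state the two forming bonds stand, on average, at 19% of their change in bond order; under 40% counts as early and over 60% as late, so it is early; the per cent of the stretch measures something else, the place on the way. The path has a single stage.

Back at C3-C9 and C4-C5: 75% of the way along the stretch of the path in which the bonds change, the electronic energy at B3LYP-D3(BJ)/def2-SVP in the gas phase lies 31.3 kcal/mol below the complex of the two partners; C3-C9 measures 1.98 Å (bond order 0.82), C4-C5 measures 1.75 Å (0.87). The path goes on beyond the point at 75% of that stretch: the energy there is still 58.0 kcal/mol above the minimum at the product end of the path. For the step, the calculation finds a -89.3 kcal/mol reaction energy in electronic energy between the minima at the two ends of the path at B3LYP-D3(BJ)/def2-SVP in the gas phase.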